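The reaction under consideration is `CC1=C(C(=O)OCC)[C@H](c2n(c(CCCC)n[c:8]2[Cl:2])S(=O)(=O)c2ccc(F)cc2)NC(=O)N1.C[S-:6]>>O=S(c1ccc(cc1)F)(n1c([c:8](nc1CCCC)[S:6]C)[C@H]1C(=C(NC(N1)=O)C)C(=O)OCC)=O.[Cl-:2]`. On seeing these structures the forecaster reasoned that the charge-localised methanethiolate should cling to the polar substrate through the urea hydrogens or other polarised sites. That hold would have to be partly given up as charge moved into the ring, and this loss should raise the barrier. The forecaster judged C8 a poorly activated position. Addition there would push an electron pair onto the neighbouring ring carbon and would not place it directly on the pyridine-like nitrogen. The forecaster thought that this nitrogen and the sulfonyl group would help only inductively. The forecaster concluded that a stable addition intermediate was unlikely on a five-membered ring. It pictured a single saddle point with sulfur arriving as chloride departs. The forecaster judged thiolate a good nucleophile and chloride a decent leaving group. It expected poor delocalisation and the lost hold to weigh on the barrier all the same. At the transition state it expected C8-Cl2 to be clearly stretched beyond its normal length. It expected C8-S6 to be long against its normal length in the product.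

In kind, the step is an attack by an anionic nucleophile at a halogen-bearing aromatic carbon. As drawn, the five-membered ring of the substrate holds two nitrogens. C8 carries Cl2 and is bonded to one ring nitrogen and to the ring carbon that bears the six-membered urea ring with its ethyl ester. The other ring nitrogen carries the fluorophenyl sulfonyl group. Two bonds change: C8-S6 forms and C8-Cl2 breaks.

Both energies and geometries stem from OrbMol v2, a neural network potential. Gas-phase electronic energy is meant, counted from the complex of both partners, unless said otherwise. For this step the calculation gives a barrier that comes to 15.0 kcal/mol. The blind guess of 24.0 kcal/mol for the barrier lies 9.0 kcal/mol over the calculated value. This step carries a -42.9 kcal/mol reaction energy between the two end minima, where the products stay together as one complex. The path began from one starting conformer.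

Next come the two changing bonds. Bond orders (Wiberg) and charges were computed with GFN2-xTB. The saddle point has C8-S6 with a bond order of 0.45 at the transition state and C8-Cl2 with a bond order of 0.87. For the distances, the product has a C8-S6 distance of 1.76 Å at the product end, and the computed saddle point has C8-S6 of length 2.24 Å at the transition state. The guess of 2.15 Å for C8-S6 is 0.09 Å shorter than the calculated value. On the side of the leaving chlorine, the reactant has a C8-Cl2 distance of 1.70 Å at the reactant end of the path, and the saddle point has C8-Cl2 measuring 1.82 Å at the saddle. The guess of 2.05 Å for C8-Cl2 is 0.23 Å longer than the calculated value. The potential imitates ωB97M-V/def2-TZVPD. To match DFT on steps of this kind, the energy of the saddle point was lowered by three tenths of a kcal/mol.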